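We begin at the reactant end of the path, with the whole molecule on the board and all of its ring bonds in place. The step as drawn is `COC(=O)OC[N:3]1[C:7](=O)[N:9](COC(=O)OC)[C:8]1=O>>COC(=O)OC[N:3]=[C:7]=O.COC(=O)OC[N:9]=[C:8]=O`. The step drawn here, read from left to right, is an uncatalysed gas-phase cycloreversion of an isocyanate dimer (a 1,3-diazetidine-2,4-dione).

Let us take the reactant apart by eye. It holds a four-membered ring. Going round it we meet N3, C7, N9 and C8, and C8 is bonded back to N3, with nitrogen and carbon alternating. C7 and C8 each carry a carbonyl oxygen outside the ring. N3 and N9 each carry the same side chain, a methylene group joined through oxygen to a methyl carbonate group. As drawn, no bond in those side chains changes.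

Now the right-hand side. Two molecules stand there, identical as drawn, each `COC(=O)OCN=C=O`. One holds N3 and C7, and the other holds N9 and C8. Reading across the arrow, N3-C8 breaks and C7-N9 breaks, two bonds on opposite sides of the ring. N3-C7 rises to a double bond, and N9-C8 rises to a double bond.

The ring has to come open at two places to give those two molecules. We want to follow both breaking bonds along the path, and the height of the climb with them. Two conventions go on the board for that. Charges are IAO charges and bond orders are Wiberg bond orders in the IAO basis. What follows is electronic energy at B3LYP-D3(BJ)/def2-SVP in the gas phase wherever nothing else is named, with each barrier counted from the minimum at the reactant end of the path.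

We look at N3-C8 and C7-N9 now. At 3% of the stretch of the path in which the bonds change the electronic energy at B3LYP-D3(BJ)/def2-SVP in the gas phase is 13.2 kcal/mol above the minimum at the reactant end of the path, with N3-C8 at 1.41 Å (bond order 0.98), C7-N9 at 1.54 Å (0.88).

Do these two bonds change together, or one after the other? Along the path C7-N9 changes before N3-C8. Along the path the bonds change in one stage.

Where does the transition state lie? The transition state lies at 62% of the stretch of the path in which the bonds change. How far have the bond changes come at that point? Judged by how far the bond changes have come at the transition state, 65% on average (under 40% early, over 60% late), the transition state is late; the per cent of the stretch says where it lies on the way, which is another measure. Which of the two breaking bonds is further along there? C7-N9 is further along than N3-C8 at the transition state.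

How high is the barrier? The climb comes out as a 36.4 kcal/mol barrier in electronic energy above the minimum at the reactant end of the path at B3LYP-D3(BJ)/def2-SVP in the gas phase. Right beside it stands a 36.4 kcal/mol barrier in electronic energy above the minimum at the reactant end of the path at ωB97M-V/def2-TZVP//B3LYP-D3(BJ)/def2-SVP in the gas phase.

We return to C7-N9 and N3-C8 at the transition state. At 62% of the stretch of the path in which the bonds change the electronic energy at B3LYP-D3(BJ)/def2-SVP in the gas phase is 36.4 kcal/mol above the minimum at the reactant end of the path, with N3-C8 at 1.68 Å (bond order 0.56), C7-N9 at 2.31 Å (0.14).

The point at 62% of that stretch is not the path's end: its energy stands 30.1 kcal/mol above the minimum at the product end of the path. The step as a whole carries a 6.3 kcal/mol reaction energy in electronic energy between the minima at the two ends of the path at B3LYP-D3(BJ)/def2-SVP in the gas phase.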